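The forecaster had the structures, the list of bonds that change, the level and the medium. It had no energy, no length and no bond order. The reactant `C[C:7]1=[CH:5][C:1](C)(C)[NH:2][NH:6]1` is a five-membered ring with two neighbouring nitrogen atoms, N2 and N6. C1 bears two methyl groups and C7 bears one. On the product side stand `[H]/[N:6]=[NH+:2]/[C-:1](C)C` and `[CH:5]#[C:7]C`. In the step C1-C5 breaks and N6-C7 breaks, and the ring falls into a fragment of three atoms, C1, N2 and N6, and an alkyne made of C5 and C7.

How high would the barrier be? The forecaster reasoned that the fragments would set the energetics. It thought the alkyne an ordinary product. The forecaster judged the three-atom fragment a poor one, with a negative carbon that it mistakenly thought would find no group to spread its charge, though the neighbouring N2-N6 double bond spreads that charge onto N6. The forecaster concluded that the step should cost much energy overall and that the barrier should be high.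

Where on the path would the saddle point lie? The forecaster argued that a fragmentation so costly should have a late transition state, and that both breaking bonds would already be long there.

Which of the two bonds would be the longer one? The forecaster expected C1-C5 to be longer at the transition state. It reasoned that C1 carries four carbon or nitrogen neighbours, and that the lone pair on N6 would keep N6-C7 together for longer. N6-C7 should therefore be the shorter of the two.

Now the geometry of the calculation. The carbon-carbon bond starts with a C1-C5 distance of 1.53 Å at the reactant end of the path, and the optimised saddle point has a C1-C5 distance of 2.32 Å at the transition state. On this length, the forecast of 2.30 Å for C1-C5 came out 0.02 Å too short, which counts as a hit.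

The ring bond from nitrogen to carbon begins with an N6-C7 distance of 1.41 Å at the reactant end of the path and stands with an N6-C7 distance of 2.29 Å at the transition state. The forecast of 2.10 Å for N6-C7 came out 0.19 Å too short.

How far have the bonds changed in electronic terms? A convention comes in here: the charges are IAO charges and the bond orders are of Wiberg's kind, in the IAO basis, at B3LYP-D3(BJ)/def2-SVP. Computed for the saddle point are a C1-C5 bond order of 0.26 at the transition state and an N6-C7 bond order of 0.27. The bonds that remain show a C1-N2 bond order of 1.35 and a C7-C5 bond order of 2.56. In the measure of progress, the two breaking bonds have made 75% of their change in bond order on average. The saddle point carries a single imaginary frequency of 393i cm-1, and the path runs in one stage. As to its place on the path, the blind forecast that the transition state would be late holds: the saddle point is late.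

What does the step cost? For the energies, the level is ωB97M-V/def2-TZVP//B3LYP-D3(BJ)/def2-SVP in the gas phase and the energies are given in electronic energy, unless something else is named; a barrier is counted from the minimum at the reactant end of the path. The two ends of the path are separated by a 60.3 kcal/mol reaction energy in electronic energy between the minima at the two ends of the path at ωB97M-V/def2-TZVP//B3LYP-D3(BJ)/def2-SVP in the gas phase. Across the three functionals, the barrier in electronic energy above the minimum at the reactant end of the path in the gas phase, always with the saddle point and the minima on both sides as optimised at B3LYP-D3(BJ)/def2-SVP, comes to 69.8 kcal/mol at B3LYP-D3(BJ)/def2-SVP, 73.3 kcal/mol at M06-2X/def2-TZVP and 76.2 kcal/mol at ωB97M-V/def2-TZVP. Against that last value, the blind forecast of 50.0 kcal/mol for the barrier in electronic energy above the minimum at the reactant end of the path at ωB97M-V/def2-TZVP//B3LYP-D3(BJ)/def2-SVP in the gas phase came out 26.2 kcal/mol too low.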